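In `O=C(O)C[C:7](=[O:4])[OH:8].[OH2:6]>>O=C(O)C[C:7]([OH:4])=[O:8].[OH2:6]`, H8-O6 and O4-H6 have to form, and H8-O8 and O6-H6 have to break. Read as a drawing, the water molecule takes H8 off O8 and hands its own H6 to O4. C7 keeps both oxygens, and the drawing changes which of them carries the hydrogen: O8-C7 rises to a double bond, and C7-O4 drops to a single bond. As drawn, from left to right, this step is a tautomerisation by a 1,3-proton shift over one relay molecule. The molecules on the two sides of this step are the same, though a proton has changed places: the step is degenerate.

Before I plan around a step like this, I want to know its height. Which energy is meant when someone says "the barrier", and where does the count begin?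

Take the plain convention to start with: the level is ωB97M-V/def2-TZVP//B3LYP-D3(BJ)/ma-def2-SVP (with p functions on hydrogen) in a conductor-like polarizable continuum model of water and the energies are given in electronic energy, unless something else is named; a barrier is counted from the separated molecules; the geometries were optimised in that medium too. On that footing the step stands at a barrier of 6.2 kcal/mol in electronic energy above the separated molecules at ωB97M-V/def2-TZVP//B3LYP-D3(BJ)/ma-def2-SVP (with p functions on hydrogen) in a conductor-like polarizable continuum model of water.

Now walk through the energies one kind at a time, staying with the separated molecules as the zero. With zero-point energy included, the calculation has a barrier of 5.9 kcal/mol in electronic energy with zero-point energy above the separated molecules at ωB97M-V/def2-TZVP//B3LYP-D3(BJ)/ma-def2-SVP (with p functions on hydrogen) in a conductor-like polarizable continuum model of water. The enthalpy of activation is the heat that has to be put in, at constant pressure, to bring the starting molecules to the saddle point. For this step that comes to a barrier of 4.4 kcal/mol in enthalpy above the separated molecules at ωB97M-V/def2-TZVP//B3LYP-D3(BJ)/ma-def2-SVP (with p functions on hydrogen) in a conductor-like polarizable continuum model of water. The next kind is free energy, with a barrier of 15.5 kcal/mol in free energy (harmonic, 1 atm) above the separated molecules at ωB97M-V/def2-TZVP//B3LYP-D3(BJ)/ma-def2-SVP (with p functions on hydrogen) in a conductor-like polarizable continuum model of water. As a shift, going from electronic energy to free energy (harmonic, 1 atm) at B3LYP-D3(BJ)/ma-def2-SVP (with p functions on hydrogen) in a conductor-like polarizable continuum model of water raises the barrier, counted from the separated molecules, by 9.3 kcal/mol. The treatment of the low modes is the next setting to change, and it gives a barrier of 15.8 kcal/mol in free energy (low modes after Grimme, 1 atm) above the separated molecules at ωB97M-V/def2-TZVP//B3LYP-D3(BJ)/ma-def2-SVP (with p functions on hydrogen) in a conductor-like polarizable continuum model of water. The standard state comes last, with a barrier of 13.6 kcal/mol in free energy (harmonic, 1 M) above the separated molecules at ωB97M-V/def2-TZVP//B3LYP-D3(BJ)/ma-def2-SVP (with p functions on hydrogen) in a conductor-like polarizable continuum model of water. The low-mode treatment on that standard state gives a barrier of 13.9 kcal/mol in free energy (low modes after Grimme, 1 M) above the separated molecules at ωB97M-V/def2-TZVP//B3LYP-D3(BJ)/ma-def2-SVP (with p functions on hydrogen) in a conductor-like polarizable continuum model of water.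

So far every count has started from the two molecules apart. The two partners can also meet and form a complex, and that complex is a second place to start. From there, the calculation has a barrier of 12.9 kcal/mol in electronic energy above the complex of the two partners at ωB97M-V/def2-TZVP//B3LYP-D3(BJ)/ma-def2-SVP (with p functions on hydrogen) in a conductor-like polarizable continuum model of water. The free-energy count from the same start gives a barrier of 12.9 kcal/mol in free energy (harmonic, 1 atm) above the complex of the two partners at ωB97M-V/def2-TZVP//B3LYP-D3(BJ)/ma-def2-SVP (with p functions on hydrogen) in a conductor-like polarizable continuum model of water.

How far apart do the two zeros lie? Counted from the complex of the two partners the barrier in electronic energy at B3LYP-D3(BJ)/ma-def2-SVP (with p functions on hydrogen) in a conductor-like polarizable continuum model of water is 7.3 kcal/mol higher than counted from the separated molecules. Keep basis-set superposition in mind: with a double-zeta basis, partners that sit close use each other's basis functions, so the complex and the saddle point both come out a few kcal/mol too low relative to the separated molecules.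

Where does the step lead? The step ends with a 0.0 kcal/mol reaction energy in electronic energy between the minima at the two ends of the path at ωB97M-V/def2-TZVP//B3LYP-D3(BJ)/ma-def2-SVP (with p functions on hydrogen) in a conductor-like polarizable continuum model of water. The path shows a 0.0 kcal/mol reaction energy in electronic energy between the minima at the two ends of the path at B3LYP-D3(BJ)/ma-def2-SVP (with p functions on hydrogen) in a conductor-like polarizable continuum model of water.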